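What barrier, what lengths for the two forming bonds and what kind of transition state belong to the step `COc1ccc([C:8]#[N+:3][O-:2])cc1.N#C[C:9]#[C:1]C#N>>COc1ccc(-[c:8]2[n:3][o:2][c:1](C#N)[c:9]2C#N)cc1`?

Before any calculation, the forecaster could see the structures and the bonds that change; it could see no computed number. The step drawn here, read from left to right, is a 1,3-dipolar cycloaddition of a nitrile oxide to an alkyne. Partner A is `COc1ccc([C:8]#[N+:3][O-:2])cc1`, which bears O2, N3 and C8, and partner B is `N#C[C:9]#[C:1]C#N`, which bears C1 and C9. In the drawing, C8 is bonded to N3 and to the benzene ring that bears the methoxy group, and N3 carries O2. C1 and C9 are the two carbons of the triple bond, and each bears a cyano group. Two bonds form, C8-C9 and O2-C1, so the atoms C8, N3, O2, C1 and C9 close a ring of five.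

The forecaster reasoned that the methoxy-bearing ring on C8 would raise the occupied orbitals of partner A and make it a good electron donor. It expected the two cyano groups to leave the triple bond of partner B extremely poor in electrons, with a very low empty orbital. The forecaster concluded that donation from partner A into partner B would be the main interaction. Such a match should give a low barrier, but one that would not vanish. The forecaster argued that partner A would have to bend at N3 and that partner B would have to bend at C1 and C9. It reasoned that any difference between the new bonds would come from partner A, with both ends of the alkyne carrying the same group. It mistakenly expected the larger orbital coefficient at C8, though the HOMO of a nitrile oxide has its larger coefficient on the oxygen, and it expected C8-C9 to be the shorter of the two forming bonds at the transition state. The forecaster expected an early transition state for this electron-poor alkyne, with both new bonds long and the ring far from formed.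

Now the answer from the calculation: here the level is ωB97M-V/def2-TZVP//B3LYP-D3(BJ)/def2-SVP in the gas phase, energies are told in free energy (harmonic, 1 atm) and a barrier is measured from the complex of the two partners, save where something else is named. For the frontier orbitals of the two partners, the gap from the HOMO of partner A to the LUMO of partner B at B3LYP-D3(BJ)/def2-SVP, 2.7 eV, is smaller than the gap from the HOMO of partner B to the LUMO of partner A at B3LYP-D3(BJ)/def2-SVP, 7.9 eV. The saddle point of the step has a single imaginary frequency of 387i cm-1, and along the path the bonds change in one stage. Keeping the structures of the saddle point and of the minima on both sides as B3LYP-D3(BJ)/def2-SVP gave them, the barrier in free energy (harmonic, 1 atm) above the complex of the two partners in the gas phase is 15.6 kcal/mol at B3LYP-D3(BJ)/def2-SVP, 15.7 kcal/mol at B3LYP-D3(BJ)/def2-TZVP, 14.3 kcal/mol at PBE0-D3(BJ)/def2-TZVP, 18.0 kcal/mol at ωB97X-D/def2-TZVP and 16.1 kcal/mol at ωB97M-V/def2-TZVP. The blind forecast of 12.0 kcal/mol for the barrier in free energy (harmonic, 1 atm) above the complex of the two partners at ωB97M-V/def2-TZVP//B3LYP-D3(BJ)/def2-SVP in the gas phase lies 4.1 kcal/mol under the calculated value. Over the whole step the calculation gives a reaction energy of -71.3 kcal/mol in free energy (harmonic, 1 atm) between the minima at the two ends of the path at ωB97M-V/def2-TZVP//B3LYP-D3(BJ)/def2-SVP in the gas phase.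

Next comes the geometry of the saddle point. The optimised structure shows C8-C9 measuring 2.27 Å at the transition state. The forecast of 2.20 Å for C8-C9 is 0.07 Å shorter than the calculated value and counts as a hit. The same structure shows O2-C1 measuring 2.14 Å. The forecast of 2.45 Å for O2-C1 is 0.31 Å longer than the calculated value. The forecast that C8-C9 would be the shorter of the two forming bonds does not hold. For comparison, the ring of the product has C8-C9 measuring 1.45 Å at the product end of the path and O2-C1 measuring 1.34 Å.

How far has the bonding come at the saddle point? By bond order is meant the Wiberg bond order in the IAO basis, by charge the IAO charge, at B3LYP-D3(BJ)/def2-SVP. The computed structure carries a bond order of 0.24 for C8-C9 at the transition state and a bond order of 0.25 for O2-C1. Among the bonds present from the start, it carries a bond order of 1.41 for N3-O2, a bond order of 2.10 for C8-N3 and a bond order of 2.26 for C9-C1. Between the two molecules, partner A has given up 0.18 e of charge at the transition state, and partner B has taken up 0.18 e of charge at the transition state. C8-C9 stands at 20% of its change in bond order at the transition state, and O2-C1 stands at 21% of its change in bond order. The two forming bonds have made 20% of their change in bond order on average. On where the saddle point stands along the path, the blind forecast that the transition state would be early holds: the transition state is early.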